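`C[NH:5][C@H:3](C#N)CO`

Read as drawn, a cyano group and a hydroxymethyl group sit on C3, a methyl group sits on the neighbouring N5, and the reaction is `C[NH:5][C@H:3](C#N)CO>>C[NH2+:5][C-:3](C#N)CO`.

A class here gathers steps in which the same bonds change; in this step a hydrogen-nitrogen bond forms and a carbon-hydrogen bond breaks; its fellow members are steps that start from one molecule, from two public data sets, recomputed here. For the class it counts which bonds change and which of them share an atom, nothing else in the molecule; no member has more than 9 non-hydrogen atoms.

The reactant is an open-chain molecule of seven non-hydrogen atoms, with no formal charge on any atom. C3 is drawn as a stereocentre and carries four different substituents: H3, N5, the cyano group and the hydroxymethyl group. N5 is a secondary amine nitrogen, and besides C3 and its methyl group it bears one hydrogen of its own. The cyano group is attached to C3 through its carbon, which is triply bonded to a terminal nitrogen. The hydroxymethyl group is attached to C3 through a methylene carbon, which carries the hydroxyl oxygen. C3 and N5 are directly bonded to each other, and H3 is the hydrogen that changes partner between them: C3-H3 breaks and N5-H3 forms in the same step. The product is neutral overall and carries two formal charges on adjacent atoms. N5 now bears two hydrogens, the former H3 among them, and a formal positive charge. C3 now bears three substituents and a formal negative charge, and the stereo mark of the reactant is gone from it.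

The two barriers told here count from the minimum at the reactant end of the path; in this class one molecule passes through the saddle point; all at B3LYP-D3(BJ)/def2-SVP, geometries and harmonic frequencies too, as an ideal gas at 298.15 K and 1 atm. Zero-point energy, thermal enthalpy and entropy all change on the way up; the first two changes, and minus the temperature times the third, make the electronic barrier a free energy of activation. This step has an electronic barrier of 61.1 kcal/mol; in free energy it stands at 57.9 kcal/mol: a correction of -3.2 kcal/mol. Four in five of 197 counted steps of the class show a correction from -4.4 kcal/mol to -3.0 kcal/mol, median -3.7 kcal/mol; this step's correction lies inside that range. The rule to carry over: electronic barrier less 3.7 kcal/mol gives the barrier in free energy, within 0.7 kcal/mol for at least four in five counted steps. What the median correction gives here, 57.4 kcal/mol, misses the computed 57.9 kcal/mol by 0.5 kcal/mol: inside the margin.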